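Let us put the step on the board and look at what sits on the reacting atoms: `CO[B:5](OC)[CH2:1]/[CH:7]=[CH:3]\C.C=C[CH:6]=[O:2]>>C=C[C@H:6]([C@H:3](C)[CH:7]=[CH2:1])[O:2][B:5](OC)OC`. B5 carries two methoxy groups beside C1. C3 carries a methyl group, and C6 carries a vinyl group and the oxygen O2. The step drawn here, read from left to right, is an allylboration of an aldehyde.

We can read the changes straight from the drawing. C3-C6 forms and B5-O2 forms, while C1-B5 breaks. C7-C1 rises to a double bond, and both C3-C7 and O2-C6 drop to single bonds. At the transition state the reacting atoms form a ring of six atoms, and that ring is a boat.

How high should this climb be, and how far down should it end? The forecaster reasoned that the two methoxy groups should damp the Lewis acidity of boron and raise the barrier. It thought that the vinyl group should make this aldehyde less electrophilic and raise the barrier slightly. The forecaster argued that a boat should place substituents in eclipsed positions and cost energy. The forecaster reasoned that the step should release energy because a strong boron-oxygen bond and a carbon-carbon single bond would replace a weaker carbon-boron bond and a carbonyl pi bond.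

Now we need one convention for the board: unless something else is named, an energy here is an electronic energy at ωB97M-V/def2-TZVP on geometries from B3LYP-D3(BJ)/def2-SVP in the gas phase, and a barrier is counted from the separated molecules. The calculation gives a barrier in electronic energy above the separated molecules at ωB97M-V/def2-TZVP//B3LYP-D3(BJ)/def2-SVP in the gas phase that comes to 15.1 kcal/mol. The blind forecast of 22.0 kcal/mol for the barrier in electronic energy above the separated molecules at ωB97M-V/def2-TZVP//B3LYP-D3(BJ)/def2-SVP in the gas phase was 6.9 kcal/mol too high.

From this bare value we go through the kinds of energy, one at a time. We begin with a barrier in electronic energy with zero-point energy above the separated molecules at ωB97M-V/def2-TZVP//B3LYP-D3(BJ)/def2-SVP in the gas phase that comes to 16.7 kcal/mol. The enthalpy of activation is the heat needed, at constant pressure, to bring the reactants to the saddle point. Next on the board comes a barrier in enthalpy above the separated molecules at ωB97M-V/def2-TZVP//B3LYP-D3(BJ)/def2-SVP in the gas phase that comes to 15.4 kcal/mol. We then write down a barrier in free energy (harmonic, 1 atm) above the separated molecules at ωB97M-V/def2-TZVP//B3LYP-D3(BJ)/def2-SVP in the gas phase that comes to 32.1 kcal/mol. Beside it goes a barrier in free energy (low modes after Grimme, 1 atm) above the separated molecules at ωB97M-V/def2-TZVP//B3LYP-D3(BJ)/def2-SVP in the gas phase that comes to 31.3 kcal/mol. For the other standard state we have a barrier in free energy (harmonic, 1 M) above the separated molecules at ωB97M-V/def2-TZVP//B3LYP-D3(BJ)/def2-SVP in the gas phase that comes to 30.2 kcal/mol and a barrier in free energy (low modes after Grimme, 1 M) above the separated molecules at ωB97M-V/def2-TZVP//B3LYP-D3(BJ)/def2-SVP in the gas phase that comes to 29.4 kcal/mol.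

Now we keep the geometries and change the level. The barrier in electronic energy above the separated molecules in the gas phase, always with the saddle point and the minima on both sides as optimised at B3LYP-D3(BJ)/def2-SVP, comes to 6.2 kcal/mol at B3LYP-D3(BJ)/def2-SVP, 17.1 kcal/mol at B3LYP/6-31G(d), 12.7 kcal/mol at B3LYP-D3(BJ)/def2-TZVP, 11.8 kcal/mol at ωB97X-D/def2-SVP and 15.1 kcal/mol at ωB97M-V/def2-TZVP. Each of the others can be set against the level of the geometry. Going from B3LYP-D3(BJ)/def2-SVP to B3LYP/6-31G(d)//B3LYP-D3(BJ)/def2-SVP, in electronic energy in the gas phase, raises the barrier, counted from the separated molecules, by 10.9 kcal/mol. Going from B3LYP-D3(BJ)/def2-SVP to B3LYP-D3(BJ)/def2-TZVP//B3LYP-D3(BJ)/def2-SVP, in electronic energy in the gas phase, raises the barrier, counted from the separated molecules, by 6.5 kcal/mol. Going from B3LYP-D3(BJ)/def2-SVP to ωB97X-D/def2-SVP//B3LYP-D3(BJ)/def2-SVP, in electronic energy in the gas phase, raises the barrier, counted from the separated molecules, by 5.6 kcal/mol.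

Finally we surround the molecules with a continuum. Going from the gas phase to a conductor-like polarizable continuum model of toluene at B3LYP-D3(BJ)/def2-SVP, in electronic energy, raises the barrier, counted from the separated molecules, by 1.3 kcal/mol, and going from the gas phase to the SMD (solvation model based on density) continuum model of toluene at B3LYP-D3(BJ)/def2-SVP, in electronic energy, raises the barrier, counted from the separated molecules, by 2.1 kcal/mol. Going from the gas phase to a conductor-like polarizable continuum model of acetonitrile at B3LYP-D3(BJ)/def2-SVP, in electronic energy, raises the barrier, counted from the separated molecules, by 2.3 kcal/mol, and going from the gas phase to the SMD (solvation model based on density) continuum model of acetonitrile at B3LYP-D3(BJ)/def2-SVP, in electronic energy, raises the barrier, counted from the separated molecules, by 2.5 kcal/mol.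

Where does the step lead? The calculation arrives at a reaction energy of -28.4 kcal/mol in electronic energy between the minima at the two ends of the path at B3LYP-D3(BJ)/def2-SVP in the gas phase. On the board we add a reaction energy of -31.1 kcal/mol in electronic energy between the minima at the two ends of the path at ωB97M-V/def2-TZVP//B3LYP-D3(BJ)/def2-SVP in the gas phase. Beneath it we write a reaction energy of -40.4 kcal/mol in electronic energy between the separate, relaxed molecules of the two sides at ωB97M-V/def2-TZVP//B3LYP-D3(BJ)/def2-SVP in the gas phase. The blind forecast of -23.0 kcal/mol for the reaction energy in electronic energy between the separate, relaxed molecules of the two sides at ωB97M-V/def2-TZVP//B3LYP-D3(BJ)/def2-SVP in the gas phase was 17.4 kcal/mol too high.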